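`[CH:1]#[N+:7][NH-:8].N#CC[N:2]=[CH2:4]`

Look at the ring of five atoms in which the bonds change, C1, N7, N8, C4 and N2, as you read the reaction: `[CH:1]#[N+:7][NH-:8].N#CC[N:2]=[CH2:4]>>N#CC[N:2]1[CH:1]=[N:7][NH:8][CH2:4]1`. As drawn, from left to right, this step is a 1,3-dipolar cycloaddition of a nitrile imine to an imine. What do you have on the left? One molecule, `[CH:1]#[N+:7][NH-:8]`, is the nitrile imine, a chain of C1, N7 and N8 with a formal positive charge on N7 and a formal negative charge on N8. The other, `[CH2:4]=[N:2]CC#N`, is the imine, with its double bond between N2 and C4. And on the right? You have one neutral molecule, `N#CC[N:2]1[CH:1]=[N:7][NH:8][CH2:4]1`, and the formal charges on N7 and N8 are gone. Which bonds are new? Two bonds form: C1-N2 and N8-C4. Which bonds are gone? None breaks outright as drawn, but the triple bond C1-N7 becomes a double bond, and N2-C4 drops to a single bond. What sits at the reacting atoms? C1 and N8 each carry one hydrogen, C4 is a methylene end with two hydrogens, and N2 bears the cyanomethyl group.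

The geometries, the harmonic frequencies and the energies all come from one level, B3LYP-D3(BJ)/def2-SVP in the gas phase; the two reaction energies told here are taken between the separate, relaxed molecules of the two sides, as the product side's energy less the reactant side's; throughout this class two molecules become one. This step's reaction energy: -58.8 kcal/mol in electronic energy, -52.5 kcal/mol with zero-point energy; the correction is +6.3 kcal/mol. The correction is a change in zero-point energy, the energy that every vibration keeps even at absolute zero: where two molecules join, part of their translation and rotation turns into new vibrations, which add to the product side's zero-point energy. Whatever the class, over 22,029 computed steps in which two molecules become one, the largest with 28 non-hydrogen atoms, the corrections centre on a median of +4.5 kcal/mol, with four in five between +3.4 kcal/mol and +5.6 kcal/mol; where no class is known, add 4.5 kcal/mol to the electronic reaction energy and keep a margin of 1.1 kcal/mol. That margin comes from the classes counted, most of them cycloadditions, and holds less often outside them. Set apart as this class, 49 counted steps show a median correction of +5.3 kcal/mol, with +4.6 kcal/mol to +6.3 kcal/mol for four in five; this step lies at the upper end of that range. To estimate the reaction energy with zero-point energy of a further step of this class, add 5.3 kcal/mol to its electronic reaction energy and allow 1.0 kcal/mol (how far that range reaches from its median); such a margin covers the correction alone and says nothing of how accurate either reaction energy is. For this step the coarser estimate is -54.3 kcal/mol, the computed value -52.5 kcal/mol: 1.8 kcal/mol away, outside the coarser rule's margin of 1.1 kcal/mol. With the class known, -58.8 kcal/mol plus 5.3 kcal/mol comes to -53.5 kcal/mol, which leaves 1.0 kcal/mol to the computed -52.5 kcal/mol, inside the class's margin of 1.0 kcal/mol; the nearer estimate is the class's.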